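Let us begin with what the board shows us. In `C[C:3]#[N+:2][O-:1]` a methyl group sits on C3, C3 is triple-bonded to N2, and N2 carries O1; the drawing puts a formal plus charge on N2 and a formal minus charge on O1. In `CC[C:5]#[C:6]C` an ethyl group sits on C5 and a methyl group sits on C6, with a triple bond between those two carbons. We write the whole step out as `C[C:3]#[N+:2][O-:1].CC[C:5]#[C:6]C>>CC[c:5]1[o:1][n:2][c:3](C)[c:6]1C`.

The step drawn here, read from left to right, is a 1,3-dipolar cycloaddition of a nitrile oxide to an alkyne.

C3-C6 and O1-C5 are the two new bonds. In the product, O1, N2, C3, C6 and C5 make a five-membered ring that keeps all three alkyl groups. At the transition state the reacting atoms form a ring of five atoms.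

What should we anticipate from these structures? The forecaster pictured one concerted event. It reasoned that both linear partners would have to bend toward the ring. It reasoned that the methyl on C3 and the groups on both alkyne carbons should push the barrier up somewhat. The forecaster argued that two new sigma bonds and an aromatic product should make the step strongly exothermic.

Now we need a common footing. Here the level is ωB97M-V/def2-TZVP//B3LYP-D3(BJ)/def2-SVP in the gas phase, energies are told in electronic energy and a barrier is measured from the separated molecules, save where something else is named.

For the climb to the saddle point we write down a 17.5 kcal/mol barrier at ωB97M-V/def2-TZVP//B3LYP-D3(BJ)/def2-SVP in the gas phase, in electronic energy, above the separated molecules. The blind forecast of 17.5 kcal/mol for the barrier in electronic energy above the separated molecules at ωB97M-V/def2-TZVP//B3LYP-D3(BJ)/def2-SVP in the gas phase proved exactly right, which counts as a hit.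

Let us walk through the other kinds of energy for this same saddle point. The first rung is an 18.5 kcal/mol barrier at ωB97M-V/def2-TZVP//B3LYP-D3(BJ)/def2-SVP in the gas phase, in electronic energy with zero-point energy, above the separated molecules. The next rung is a 17.8 kcal/mol barrier at ωB97M-V/def2-TZVP//B3LYP-D3(BJ)/def2-SVP in the gas phase, in enthalpy, above the separated molecules. Then we reach a 30.8 kcal/mol barrier at ωB97M-V/def2-TZVP//B3LYP-D3(BJ)/def2-SVP in the gas phase, in free energy (harmonic, 1 atm), above the separated molecules. A change of standard state brings us to a 28.9 kcal/mol barrier at ωB97M-V/def2-TZVP//B3LYP-D3(BJ)/def2-SVP in the gas phase, in free energy (harmonic, 1 M), above the separated molecules.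

The treatment of low modes after Grimme gives each vibration an entropy between that of a harmonic oscillator and that of a free rotor, closer to the rotor the softer the vibration, while zero-point energy and enthalpy stay harmonic. With that treatment we write a 30.6 kcal/mol barrier at ωB97M-V/def2-TZVP//B3LYP-D3(BJ)/def2-SVP in the gas phase, in free energy (low modes after Grimme, 1 atm), above the separated molecules. Our last rung is a 28.7 kcal/mol barrier at ωB97M-V/def2-TZVP//B3LYP-D3(BJ)/def2-SVP in the gas phase, in free energy (low modes after Grimme, 1 M), above the separated molecules.

Now we hold the geometries still and change the method. With the saddle point and the minima on both sides kept as optimised at B3LYP-D3(BJ)/def2-SVP, the barrier in electronic energy above the separated molecules in the gas phase comes to 13.5 kcal/mol at B3LYP-D3(BJ)/def2-SVP, 18.6 kcal/mol at M06-2X/6-311+G(d,p), 15.9 kcal/mol at PBE0-D3(BJ)/def2-TZVP, 18.3 kcal/mol at ωB97X-D/6-311+G(d,p) and 17.5 kcal/mol at ωB97M-V/def2-TZVP. Taking these one at a time, from B3LYP-D3(BJ)/def2-SVP to M06-2X/6-311+G(d,p)//B3LYP-D3(BJ)/def2-SVP the barrier, counted from the separated molecules, rises by 5.1 kcal/mol; both barriers are in electronic energy in the gas phase. Next, from B3LYP-D3(BJ)/def2-SVP to PBE0-D3(BJ)/def2-TZVP//B3LYP-D3(BJ)/def2-SVP the barrier, counted from the separated molecules, rises by 2.4 kcal/mol; both barriers are in electronic energy in the gas phase. Finally, from B3LYP-D3(BJ)/def2-SVP to ωB97X-D/6-311+G(d,p)//B3LYP-D3(BJ)/def2-SVP the barrier, counted from the separated molecules, rises by 4.8 kcal/mol; both barriers are in electronic energy in the gas phase.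

That leaves the place where the step leads. We write a -77.0 kcal/mol reaction energy at ωB97M-V/def2-TZVP//B3LYP-D3(BJ)/def2-SVP in the gas phase, in electronic energy, between the minima at the two ends of the path. We also have a -71.9 kcal/mol reaction energy at B3LYP-D3(BJ)/def2-SVP in the gas phase, in electronic energy, between the minima at the two ends of the path. We then note a -82.8 kcal/mol reaction energy at ωB97M-V/def2-TZVP//B3LYP-D3(BJ)/def2-SVP in the gas phase, in electronic energy, between the separate, relaxed molecules of the two sides. The blind forecast of -72.0 kcal/mol for the reaction energy in electronic energy between the separate, relaxed molecules of the two sides at ωB97M-V/def2-TZVP//B3LYP-D3(BJ)/def2-SVP in the gas phase proved 10.8 kcal/mol too high.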